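`FC(F)(F)[C:5]([CH:10]=[C:9]=[O:4])=[O:8].FC(F)(F)[C:6]#[CH:7]>>FC(F)(F)[c:5]1[cH:10][c:9](=[O:4])[cH:7][c:6](C(F)(F)F)[o:8]1`

`CC(C)O[C:5](=[O:8])[CH:10]=[C:9]=[O:4].FC(F)(F)[C:6]#[CH:7]>>CC(C)O[c:5]1[o:8][c:6](C(F)(F)F)[cH:7][c:9](=[O:4])[cH:10]1`

As drawn, from left to right, either reaction is a [4+2] cycloaddition of an alpha-oxoketene with an alkyne to a 4H-pyran-4-one.

What stays the same in both reactions: the alkyne partner, with its triple bond C6-C7, a trifluoromethyl group on C6 and a hydrogen on C7. The other partner has the same four-atom chain in each reaction: O8 doubly bonded to C5, C5 singly bonded to C10, and C10 doubly bonded to the ketene carbon C9, which carries O4. C10 also carries a hydrogen. Two bonds form in each reaction, O8-C6 and C9-C7, and the drawing marks none as broken. As drawn, C5-C10 rises to a double bond, O8-C5 drops to a single bond, C10-C9 drops to a single bond, and C6-C7 goes from triple to double. O4 stays on C9 as the carbonyl oxygen of the new ring. That ring has six atoms: O8, C5, C10, C9, C7 and C6.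

The one group changed is the one on C5. In the trifluoromethyl member it is a trifluoromethyl group, and C5 starts as a ketone carbon. In the isopropoxy member it is an isopropoxy group, attached through its own oxygen, and C5 starts as an ester carbon. C5 itself forms no new bond, but it is directly bonded to O8, which does form one. The trifluoromethyl member ends as a pyranone with a trifluoromethyl group on each of C5 and C6. The isopropoxy member ends as a pyranone with the isopropoxy group on C5 and a trifluoromethyl group on C6.

The two barriers have the same kind of zero: the separated molecules; a gap is called only where it is larger than 1.0 kcal/mol; both kinds of energy are computed on one set of geometries, optimised at B3LYP-D3(BJ)/def2-SVP, with the harmonic frequencies from there; the level B3LYP-D3(BJ)/def2-SVP and the gas phase apply to every barrier here; the zero-point-corrected energy is the electronic energy plus the zero-point energy of the harmonic vibrations.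

In electronic energy, the trifluoromethyl member has a barrier of 14.8 kcal/mol and the isopropoxy member one of 16.7 kcal/mol, a gap of 1.9 kcal/mol with the trifluoromethyl member as the lower.

The trifluoromethyl member comes to a barrier of 15.5 kcal/mol in the zero-point-corrected energy, the isopropoxy member to one of 17.3 kcal/mol: the trifluoromethyl member has the lower barrier, by 1.8 kcal/mol.

The trifluoromethyl member's barrier moves by +0.7 kcal/mol from electronic energy to the zero-point-corrected energy, the isopropoxy member's by +0.6 kcal/mol; taken as the isopropoxy member's barrier less the trifluoromethyl member's, the gap is +1.9 kcal/mol in electronic energy and +1.8 kcal/mol in the zero-point-corrected energy, a move of 0.1 kcal/mol.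

With 299 pairs of 216 reactions of this class counted, a single barrier moves by a median of 1.0 kcal/mol, the gap of a pair by a median of 0.1 kcal/mol, signs left aside; eight of ten gaps stay within 0.2 kcal/mol; 196 of the pairs have a gap that is called in electronic energy: in the zero-point-corrected energy the order is kept in 194 of these, turned round in none and too close to call in 2; this pair is one of those counted.

Should a further pair of this class come up, carry the gap over from electronic energy to the zero-point-corrected energy unchanged and allow 0.2 kcal/mol, which covers eight cases of ten; a single barrier is another matter: its median move, 1.0 kcal/mol, is at least twice the gap's, 0.1 kcal/mol; what is counted is what the change of the kind of energy does to a pair's gap, not the error of the harmonic treatment.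

This pair's gap moves by 0.1 kcal/mol, within the allowance of 0.2 kcal/mol; the pair's order holds: the trifluoromethyl member has the lower barrier in electronic energy and in the zero-point-corrected energy.

How often such an estimate holds was counted on some computed cases of the class; for further cases it may hold less often.

B3LYP-D3(BJ)/def2-SVP puts the electronic barriers too low: on the same geometries ωB97M-V/def2-TZVP gives 22.8 kcal/mol for the trifluoromethyl member and 25.0 kcal/mol for the isopropoxy member.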